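I begin at the reactant end, with two separate molecules and every bond still as drawn. The reaction in front of me is `CS(=O)(=O)[N:9]=[N+:6]=[N-:5].c1coc([C:7]#[CH:3])c1>>CS(=O)(=O)[n:9]1[n:6][n:5][c:7](-c2ccco2)[cH:3]1`. I take the azide. Its chain runs N9, N6, N5. A methylsulfonyl group is bonded to N9. N6 carries the formal plus charge, and N5 is the terminal nitrogen with the formal minus charge. Now the alkyne. C3 is the terminal carbon and holds the hydrogen. C7 is the inner carbon and is bonded to a furan ring. C3-C7 is the triple bond. On the product side I find a new five-membered ring. Walking round it, I pass N9, N6, N5, C7 and C3. The sulfonyl group stays on N9 and the furan ring stays on C7. So N9-C3 forms, and N5-C7 forms. Each end of the azide chain takes one alkyne carbon. Two new bonds, then, and those two are what I will watch.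

As drawn, from left to right, this step is a 1,3-dipolar cycloaddition of an azide to an alkyne.

Before I touch a number, I fix my terms. The level is B3LYP-D3(BJ)/def2-SVP in the gas phase, the energies are given in electronic energy and a barrier is counted from the complex of the two partners, unless something else is named. The charges are IAO charges and the bond orders are of Wiberg's kind, in the IAO basis.

N9-C3 and N5-C7 are the pair I look at now: the point at 4% of the stretch of the path in which the bonds change has an electronic energy at B3LYP-D3(BJ)/def2-SVP in the gas phase of 15.1 kcal/mol above the complex of the two partners, with 2.41 Å for N9-C3 (bond order 0.09), 2.53 Å for N5-C7 (0.07).

Where does the transition state lie? The transition state is reached at 28% of the stretch of the path in which the bonds change. How high is that saddle point? I get a 20.4 kcal/mol barrier in electronic energy above the complex of the two partners at B3LYP-D3(BJ)/def2-SVP in the gas phase. Beside it I set a 23.3 kcal/mol barrier in electronic energy above the complex of the two partners at ωB97M-V/def2-TZVP//B3LYP-D3(BJ)/def2-SVP in the gas phase. How far have the bond changes come there? Judged by how far the bond changes have come at the transition state, 22% on average (under 40% early, over 60% late), the transition state is early; the per cent of the stretch says where it lies on the way, which is another measure.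

Do N9-C3 and N5-C7 change one after the other, or together? Along the path N9-C3 and N5-C7 change together. And which of the two has come further at the transition state? N9-C3 and N5-C7 are about equally far along at the transition state. At what points of the stretch does each reach half of its change? N9-C3 reaches half of its change at 51% of the stretch of the path in which the bonds change, and N5-C7 reaches half of its change at 53% of that stretch. The path runs in one stage.

I return to N9-C3 and N5-C7: the point at 74% of the stretch of the path in which the bonds change has an electronic energy at B3LYP-D3(BJ)/def2-SVP in the gas phase of 16.5 kcal/mol below the complex of the two partners, with 1.64 Å for N9-C3 (bond order 0.93), 1.70 Å for N5-C7 (0.91). At 74% of that stretch the path is not yet at its end: the energy there lies 45.3 kcal/mol above the minimum at the product end of the path. The calculation finds a reaction energy of -61.8 kcal/mol in electronic energy between the minima at the two ends of the path at B3LYP-D3(BJ)/def2-SVP in the gas phase.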